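`C[C:4]1=[CH:7][CH2:1][C@H:2]1C`

In this step C1-C2 breaks, C1-C7 rises to a double bond, C4-C2 rises to a double bond and C7-C4 drops to a single bond. Written with atom labels, the reaction is `C[C:4]1=[CH:7][CH2:1][C@H:2]1C>>C/[C:4]([CH:7]=[CH2:1])=[CH:2]/C`. The drawn structures show one sigma bond lost, three bonds between neighbours changing order, and no bond between unconnected atoms. The reactant `C[C:4]1=[CH:7][CH2:1][C@H:2]1C` is a four-membered carbocycle with one ring double bond and two methyl groups. One methyl group stands on C4 and the other on C2, while C1 is the ring methylene carbon and C7 carries one hydrogen. The product `[CH2:1]=[CH:7]/[C:4](C)=[CH:2]\C` is an open-chain diene: C1 has become the methylene end of a vinyl group attached to C4, and C2 keeps its methyl group. What does it cost to reach the saddle point between these two structures? One saddle point can be quoted as several numbers, so the convention has to come with the energy. What follows is electronic energy at ωB97M-V/def2-TZVP on geometries from B3LYP-D3(BJ)/def2-SVP in the gas phase wherever nothing else is named, with each barrier counted from the reactant at its lowest located minimum. For this ring opening the calculation gives a barrier in electronic energy above the reactant at its lowest located minimum at ωB97M-V/def2-TZVP//B3LYP-D3(BJ)/def2-SVP in the gas phase that comes to 43.4 kcal/mol. How does that number respond when the energy method changes on unchanged geometries? With the saddle point and the minima on both sides kept as optimised at B3LYP-D3(BJ)/def2-SVP, the barrier in electronic energy above the reactant at its lowest located minimum in the gas phase comes to 40.7 kcal/mol at B3LYP-D3(BJ)/def2-SVP, 38.6 kcal/mol at B3LYP-D3(BJ)/def2-TZVP, 43.3 kcal/mol at M06-2X/def2-TZVP, 46.8 kcal/mol at ωB97X-D/def2-SVP and 43.4 kcal/mol at ωB97M-V/def2-TZVP. Each alternative can also be read against the level on which the geometries were optimised. Where the functional stays and the basis set changes, in electronic energy in the gas phase, the change from B3LYP-D3(BJ)/def2-SVP to B3LYP-D3(BJ)/def2-TZVP//B3LYP-D3(BJ)/def2-SVP lowers the barrier, counted from the reactant at its lowest located minimum, by 2.0 kcal/mol. Where both change, in electronic energy in the gas phase, the change from B3LYP-D3(BJ)/def2-SVP to M06-2X/def2-TZVP//B3LYP-D3(BJ)/def2-SVP raises the barrier, counted from the reactant at its lowest located minimum, by 2.6 kcal/mol. Where the functional changes and the basis set stays, in electronic energy in the gas phase, the change from B3LYP-D3(BJ)/def2-SVP to ωB97X-D/def2-SVP//B3LYP-D3(BJ)/def2-SVP raises the barrier, counted from the reactant at its lowest located minimum, by 6.1 kcal/mol. There remains the medium: how far does a continuum around the molecule shift the saddle point relative to the reactant? For the first solvent, going from the gas phase to a conductor-like polarizable continuum model of acetonitrile at B3LYP-D3(BJ)/def2-SVP, in electronic energy, moves the barrier, counted from the reactant at its lowest located minimum, by 0.0 kcal/mol, which counts as about the same, and going from the gas phase to the SMD (solvation model based on density) continuum model of acetonitrile at B3LYP-D3(BJ)/def2-SVP, in electronic energy, moves the barrier, counted from the reactant at its lowest located minimum, by 0.5 kcal/mol, which counts as about the same. For the second solvent, going from the gas phase to a conductor-like polarizable continuum model of toluene at B3LYP-D3(BJ)/def2-SVP, in electronic energy, moves the barrier, counted from the reactant at its lowest located minimum, by 0.0 kcal/mol, which counts as about the same, and going from the gas phase to the SMD (solvation model based on density) continuum model of toluene at B3LYP-D3(BJ)/def2-SVP, in electronic energy, moves the barrier, counted from the reactant at its lowest located minimum, by 0.6 kcal/mol, which counts as about the same.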